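The forecaster thought of one thing on seeing the structures: which atom moves? The step as drawn is `C[NH:1][CH:9](C)[N:7]=[C:2]=O>>C[NH:1][C:2](=O)/[N:7]=[CH:9]/C`.

Which bonds are involved? In the reactant N1 carries a methyl group and a hydrogen and is bonded to C9. C9 also bears a methyl group and a hydrogen, and its remaining bond goes to N7, the nitrogen of the isocyanate group. N7 is doubly bonded to C2, and C2 is doubly bonded to oxygen as well. In the product N1 sits on C2, and C9 has lost its link to N1. So N1-C2 forms and C9-N1 breaks, while N7-C2 drops to a single bond and C9-N7 rises to a double bond. The hydrogen on N1 stays where it is. At the transition state the reacting atoms form a ring of four atoms.

What kind of event is this? The forecaster pictured a migration of N1 from C9 to C2. The forecaster reasoned that N1 would push its lone pair into C2 while N7 pushed its own lone pair toward C9, and that this would expel N1 from C9.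

How high should the barrier be? The forecaster argued that a strongly electrophilic C2 would help. The forecaster reasoned that the methyl group on N1 would make that nitrogen a better nucleophile, and that the methyl group on C9 would stabilise the iminium-like character developing there. No proton transfer should be needed either. The tight four-membered arrangement should cost energy, and the overlap of the N1 lone pair with the isocyanate pi system should be poor in a small ring. The forecaster concluded that this balance would give a barrier below that of a bare four-centre rearrangement.

What should the transition state look like? The forecaster reasoned that tightly coupled bond making and breaking and a moderate exothermicity would give a central transition state. The forecaster expected N1-C2 to be the shorter of the two partial bonds, since the strong electrophile should pull the nitrogen in.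

How high is the barrier, then? The level is ωB97M-V/def2-TZVP//B3LYP-D3(BJ)/def2-SVP in the gas phase and the energies are given in electronic energy, unless something else is named; a barrier is counted from the minimum at the reactant end of the path. With the saddle point and the minima on both sides kept as optimised at B3LYP-D3(BJ)/def2-SVP, the barrier in electronic energy above the minimum at the reactant end of the path in the gas phase comes to 40.1 kcal/mol at B3LYP-D3(BJ)/def2-SVP, 43.0 kcal/mol at M06-2X/def2-TZVP and 40.3 kcal/mol at ωB97M-V/def2-TZVP. The blind forecast of 32.0 kcal/mol for the barrier in electronic energy above the minimum at the reactant end of the path at ωB97M-V/def2-TZVP//B3LYP-D3(BJ)/def2-SVP in the gas phase was 8.3 kcal/mol too low.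

What lies beyond the saddle point? The path has a single stage. The step carries a reaction energy in electronic energy between the minima at the two ends of the path at ωB97M-V/def2-TZVP//B3LYP-D3(BJ)/def2-SVP in the gas phase that comes to -6.5 kcal/mol.

How long is the bond that forms? The optimised structures have N1-C2 measuring 1.36 Å at the product end of the path and N1-C2 measuring 1.55 Å at the transition state. The forecast of 1.85 Å for N1-C2 was 0.30 Å too long.

What of the bond that breaks? The path takes it from C9-N1 measuring 1.45 Å at the reactant end of the path to C9-N1 measuring 2.01 Å at the transition state. The forecast of 1.95 Å for C9-N1 was 0.06 Å too short, which counts as a hit.

For the last two questions, charges are IAO charges and bond orders are Wiberg bond orders in the IAO basis, at B3LYP-D3(BJ)/def2-SVP.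

Where does the charge sit? On the migrating nitrogen the calculation has -0.40 e on N1 at the reactant end of the path and -0.33 e on N1 at the transition state. The carbon it leaves carries 0.13 e on C9 at the reactant end of the path and 0.19 e on C9 at the transition state. The carbon it joins carries 0.51 e on C2 at the reactant end of the path and 0.47 e on C2 at the transition state.

How far have the bonds come at the saddle point? The optimised structure has an N1-C2 bond order of 0.81 and a C9-N1 bond order of 0.45. Beside these stand an N7-C2 bond order of 1.34 and a C9-N7 bond order of 1.34. N1-C2 stands at 66% of its change in bond order, and C9-N1 stands at 58% of its change in bond order. On average the two forming and breaking bonds stand at 62% of their change in bond order, alongside a synchronicity of 0.93 at the transition state. The blind forecast that the transition state would be central does not hold: this is a late transition state.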